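`C[C:3](=[O:5])[CH:10]=[C:7]=[O:8].COC[C:2](C)=[O:6]>>COC[C@@:2]1(C)[O:5][C:3](C)=[CH:10][C:7](=[O:8])[O:6]1`

`Cl[C:3]([CH:10]=[C:7]=[O:8])=[O:5].COC[C:2](C)=[O:6]>>COC[C@:2]1(C)[O:5][C:3](Cl)=[CH:10][C:7](=[O:8])[O:6]1`

One class holds both reactions shown: taken from left to right as drawn, either one is a [4+2] cycloaddition of an alpha-oxoketene with a carbonyl compound to a 1,3-dioxin-4-one.

The methyl member and the chloro member share one partner on the left-hand side: a ketone in which O6 is double-bonded to C2, and C2 bears a methyl group and a methoxymethyl group. Beside it stands the alpha-oxoketene, where C7 is double-bonded to both O8 and C10, and C10 is joined to the carbonyl carbon C3, which is double-bonded to O5. The right-hand side of each reaction is one molecule with a six-membered ring. That ring runs from O5 through C3, C10, C7, O6 and C2 back to O5, with O8 outside it as the carbonyl oxygen on C7. Two new bonds stand on the right-hand side: O5-C2 forms and C7-O6 forms. O5-C3 drops to a single bond, C10-C7 drops to a single bond, C2-O6 drops to a single bond, and C3-C10 rises to a double bond. No pair of atoms bonded on the left-hand side is parted on the right-hand side. The one changed group stands on C3, a methyl group in the methyl member and a chlorine atom in the chloro member. On each side it sits directly on an atom whose bonds change: on the carbonyl carbon at the left, on the ring carbon between O5 and C10 at the right.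

The same structures, those optimised at B3LYP-D3(BJ)/def2-SVP, are used at both levels; what is compared throughout is the electronic reaction energy in the gas phase; a difference of 1.0 kcal/mol or less is too close to call; above that, the lower reaction energy is the more negative or less positive one; one definition serves both members: right-hand side less left-hand side, taken between the separate, relaxed molecules of the two sides. Taken at B3LYP/def2-SVP, the reaction energy is -24.4 kcal/mol in the methyl member's case and -12.6 kcal/mol in the chloro member's: a difference of 11.8 kcal/mol, and the methyl member lies lower. For the reaction energy at B3LYP-D3(BJ)/def2-SVP the calculation returns -31.6 kcal/mol for the methyl member and -20.3 kcal/mol for the chloro member; the difference comes to 11.3 kcal/mol, and the lower value belongs to the methyl member. Subtracting the methyl member's reaction energy from the chloro member's gives the energy of a formal exchange: the chloro member's reaction forwards, the methyl member's backwards. The step from B3LYP/def2-SVP to B3LYP-D3(BJ)/def2-SVP changes the reaction energy of the methyl member by -7.2 kcal/mol and that of the chloro member by -7.7 kcal/mol; the difference was +11.8 kcal/mol and becomes +11.3 kcal/mol: a change of 0.5 kcal/mol. In this class, where 824 pairs of 468 reactions are counted, a pair's difference changes by a median of 0.5 kcal/mol, against 5.6 kcal/mol for a reaction energy alone, both as sizes; in eight pairs out of ten the change is 1.1 kcal/mol or less; ranking is possible at B3LYP/def2-SVP for 568 pairs: at B3LYP-D3(BJ)/def2-SVP the ranking comes out the same in 499, opposite in 1, too close to call in 68; this pair was itself counted. Looking ahead to the next pair of this class, the difference at B3LYP-D3(BJ)/def2-SVP can be put equal to the one at B3LYP/def2-SVP, a rule that is off by 1.1 kcal/mol or less eight times out of ten; the lower member stays the lower in 499 of 568 pairs that can be ranked; single reaction energies are shifted at least twice as much, 5.6 kcal/mol against 0.5 kcal/mol in the median; the counts compare one setting with the other and give no verdict on either level. Carried over unchanged, this pair's difference would be off by 0.5 kcal/mol, within the 1.1 kcal/mol allowed; the methyl member stays the lower member, at B3LYP/def2-SVP and at B3LYP-D3(BJ)/def2-SVP.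

How often such an estimate holds was counted on some computed cases of the class; for further cases it may hold less often.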